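The bonds to be made and the double bonds to be given up in `F/[CH:4]=[CH:1]/[CH:7]=[CH:2]/CCCC[CH:6]=[CH2:9]>>F[C@H:4]1[CH2:9][C@H:6]2CCCC[C@H:2]2[CH:7]=[CH:1]1` can all be read off the labels. C2-C6 forms, and C4-C9 forms. C1-C4 drops to a single bond, C2-C7 drops to a single bond, C6-C9 drops to a single bond, and C7-C1 rises to a double bond. As drawn, from left to right, this step is an intramolecular Diels-Alder reaction.

In the reactant the fluorine stands on C4, and the chain C4, C1, C7, C2 holds two double bonds separated by one single bond. C9 is the methylene end of the third double bond, and four methylene groups link C2 to C6. The drawn product carries two six-membered rings that share one bond, with the fluorine and the remaining double bond in the same ring.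

The saddle point and the minima on both sides were optimised at B3LYP-D3(BJ)/def2-SVP in the gas phase, and the saddle point has a cis ring fusion. Two things are open. How high is the barrier at the geometry's own level, and what energy separates reactant and product? And what numbers do other levels give as single points on these structures?

Here the level is B3LYP-D3(BJ)/def2-SVP in the gas phase, energies are told in electronic energy and a barrier is measured from the reactant at its lowest located minimum, save where something else is named. For the step as drawn, the calculation gives a barrier that comes to 19.3 kcal/mol above the reactant at its lowest located minimum, in electronic energy at B3LYP-D3(BJ)/def2-SVP in the gas phase. Reactant and product are separated by a -42.7 kcal/mol reaction energy between the reactant and the product, each at its lowest located minimum, in electronic energy at B3LYP-D3(BJ)/def2-SVP in the gas phase.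

The basis set is the next thing to change, with the functional kept: what does B3LYP-D3(BJ)/def2-TZVP give on these structures? A single point there yields a barrier that comes to 23.0 kcal/mol above the reactant at its lowest located minimum, in electronic energy at B3LYP-D3(BJ)/def2-TZVP//B3LYP-D3(BJ)/def2-SVP in the gas phase. The same single point yields a -35.3 kcal/mol reaction energy between the reactant and the product, each at its lowest located minimum, in electronic energy at B3LYP-D3(BJ)/def2-TZVP//B3LYP-D3(BJ)/def2-SVP in the gas phase. Set against B3LYP-D3(BJ)/def2-SVP, B3LYP-D3(BJ)/def2-TZVP//B3LYP-D3(BJ)/def2-SVP raises the barrier, counted from the reactant at its lowest located minimum, by 3.7 kcal/mol; both barriers are in electronic energy in the gas phase.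

Next the basis set stays and the functional changes. What does M06-2X/def2-TZVP give for this saddle point? This single point returns a barrier that comes to 24.3 kcal/mol above the reactant at its lowest located minimum, in electronic energy at M06-2X/def2-TZVP//B3LYP-D3(BJ)/def2-SVP in the gas phase. For the two ends of the path it returns a -41.9 kcal/mol reaction energy between the reactant and the product, each at its lowest located minimum, in electronic energy at M06-2X/def2-TZVP//B3LYP-D3(BJ)/def2-SVP in the gas phase. Set against B3LYP-D3(BJ)/def2-SVP, M06-2X/def2-TZVP//B3LYP-D3(BJ)/def2-SVP raises the barrier, counted from the reactant at its lowest located minimum, by 5.0 kcal/mol; both barriers are in electronic energy in the gas phase.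

One level remains. How high is the saddle point there? Its single point yields a barrier that comes to 27.8 kcal/mol above the reactant at its lowest located minimum, in electronic energy at B3LYP/6-31G(d)//B3LYP-D3(BJ)/def2-SVP in the gas phase. The two ends of the path are separated by a -35.4 kcal/mol reaction energy between the reactant and the product, each at its lowest located minimum, in electronic energy at B3LYP/6-31G(d)//B3LYP-D3(BJ)/def2-SVP in the gas phase. Set against B3LYP-D3(BJ)/def2-SVP, B3LYP/6-31G(d)//B3LYP-D3(BJ)/def2-SVP raises the barrier, counted from the reactant at its lowest located minimum, by 8.5 kcal/mol; both barriers are in electronic energy in the gas phase.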